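A: Here is the problem. Take `C[C:4](=[CH2:5])[CH2:3][C:9](C)(C)[CH:8](C)N>>C[C:4]([CH3:5])=[CH2:3].C[C:8](N)=[C:9](C)C`, in which one molecule gives two. How high is the barrier, and what is the reaction energy? This is the convention for the answer.
The RGD1 data set gives the saddle point and the energies: electronic energies at B3LYP-D3/TZVP in the gas phase, each side as the set optimised it, each molecule on its own. Ours, on the set's geometries, are the bond orders (Wiberg, IAO basis) and the IAO charges, at B3LYP-D3(BJ)/def2-SVP. The set assigned the saddle point to this reaction with a trained classifier, and it reports no path followed from it at a DFT level.
B: Read the structures before anything else. Which bonds change?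
A: In the reactant H8 sits on C8, the carbon that bears the amino group. C8 is bonded to C9, C9 to C3, C3 to C4, and C4 carries the double bond to C5. In the products the former H8 sits on C5. C5-H8 forms, C8-H8 breaks and C9-C3 breaks. C8-C9 rises to a double bond, C4-C3 rises to a double bond, and C5-C4 drops to a single bond.
B: What kind of transition state is that?
A: The reacting atoms H8, C8, C9, C3, C4 and C5 form a ring of six atoms.
B: What share of its change has each of the three forming and breaking bonds made at the saddle point?
A: At the saddle point C5-H8 has made 50% of its change in bond order at the transition state, and C8-H8 has made 53% of its change in bond order. For the cleavage, C9-C3 has made 56% of its change in bond order.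
B: And where does the saddle point lie overall?
A: By the bond orders, the transition state is central, with a synchronicity of 0.97 at the transition state.
B: Then how high is the climb?
A: The calculation gives a barrier above the reactant that comes to 52.6 kcal/mol.
B: And the two sides against each other?
A: The computed result is an 11.0 kcal/mol reaction energy.
B: The way back?
A: For that the data show a reverse barrier of 41.6 kcal/mol above the separate products.
In short: a barrier of 52.6 kcal/mol above the reactant at B3LYP-D3/TZVP; a reaction energy of 11.0 kcal/mol at B3LYP-D3/TZVP.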